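Study notes on one step, as drawn: `O(C(C)(C)C)[C@:5]([O-:8])(Oc1ccccc1)[NH2+:11][C@H](NC1CC1)c1ccc(cc1)-c1ccc(-c2ccc([C@@H](N)NC3CC3)cc2)o1.c1[nH:4][c:9](ccc1)=[O:10]>>N[C@H](c1ccc(cc1)-c1ccc(o1)-c1ccc(cc1)[C@H]([NH:11][C@:5](Oc1ccccc1)([OH:8])OC(C)(C)C)NC1CC1)NC1CC1.c1cc[c:9]([n:4]c1)[OH:10]`.

First thought on seeing the structures: the forecaster reasoned that the charge separation around C5 would be very costly in the gas phase, since nothing but the pyridone bridge would stabilise it. What happens here is a proton relay by way of 2-pyridone that turns a zwitterionic tetrahedral adduct into the neutral form.

In the substrate, C5 carries O8 with a formal negative charge and N11 with a formal positive charge, plus one oxygen bearing a tert-butyl group and one bearing a phenyl ring. The pyridone holds H4 on N4 and has O10 doubly bonded to C9. Drawn changes: O8-H4 forms, H11-O10 forms, N11-H11 breaks, N4-H4 breaks. In the products, O8 and O10 each carry a hydrogen and N4 carries none.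

The forecaster judged O8 to be a very strong base. It reasoned that N11 would be unusually acidic on a carbon bearing three electronegative oxygens. The forecaster concluded that neutralising the charges should release far more energy than moving the pyridone to its hydroxy tautomer would cost. The forecaster reasoned that the barrier would mainly reflect reorganising a short contact and the brief cost of disturbing the pyridone. The forecaster pictured H4 moving first under the pull of O8. That motion should make O10 much more basic, and H11 should then follow. At the saddle point H11 should belong to N11 with that bond modestly stretched, and the contact from H11 to O10 should have shortened.

Now the calculation. Both energies and geometries were taken from the neural network potential OrbMol v2. Values are gas-phase electronic energy, counted from the minimum on the reactant side; at the start of the path the molecules lie together as one complex.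

Height of the climb: the computation finds a 5.5 kcal/mol barrier. The blind guess of 3.0 kcal/mol for the barrier lies 2.5 kcal/mol under the calculated value. Next comes a reaction energy of -3.1 kcal/mol from one end of the path to the other, where the products remain together as one complex. The start is one located arrangement of the partners, in one conformer, which need not be the lowest.

Geometry, one picture at a time. The reactant picture has N11-H11 at 1.05 Å at the path's start and an N4-H4 distance of 1.04 Å in the path's first minimum. The product picture has O8-H4 of length 1.00 Å in the path's last minimum and an H11-O10 distance of 1.00 Å in the path's last minimum.

Now the saddle point, beginning with H4. The optimised structure shows N4-H4 of length 1.15 Å at the transition state and an O8-H4 distance of 1.36 Å at the saddle point. GFN2-xTB gave the Wiberg bond orders. The same two bonds show a bond order of 0.60 for N4-H4 at the transition state and a bond order of 0.28 for O8-H4. The heavy-atom frame carries a bond order of 1.17 for C5-O8 and a bond order of 1.32 for O10-C9.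

On to H11, and the N11 side comes with N11-H11 of length 1.32 Å at the saddle. The guess of 1.12 Å for N11-H11 is 0.20 Å shorter than the calculated value. That bond shows a bond order of 0.40 for N11-H11. N4-H4 at the saddle point, 1.15 Å, is shorter than N11-H11, 1.32 Å. The O10 side carries a bond order of 0.47 for H11-O10 at the transition state. The contact itself comes out as an H11-O10 distance of 1.18 Å at the saddle point. The guess of 1.50 Å for H11-O10 is 0.32 Å longer than the calculated value. The guess that H4 would move first does not hold: at the saddle point H11 is further transferred than H4. The potential approximates ωB97M-V with def2-TZVPD. To match DFT on similar steps, the energy of the saddle point was lowered by three tenths of a kcal/mol. Zero-point energy is left out of the electronic energies, while a hydrogen moves in this step.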